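`C1C[N+:8]([O-:4])=[CH:1]C1.C[N:5]=[C:3]=O`

Which number is the barrier of this step, when one calculation seems to offer several?

The bonds to make are C1-N5 and O4-C3, in the step `C1C[N+:8]([O-:4])=[CH:1]C1.C[N:5]=[C:3]=O>>C[N:5]1[C@H:1]2CCC[N:8]2[O:4][C:3]1=O`. Read the left side first. C1 is the ring carbon joined by a double bond to N8, and N8 carries O4. N8 holds the positive formal charge and O4 the negative one. In the other molecule, C3 is bonded to N5 and to its own oxygen, and N5 bears the methyl group. C1-N8 drops to a single bond. N5-C3 drops to a single bond. The product keeps the old ring of five atoms and gains a second ring of five, made of N5, C1, N8, O4 and C3, and the two rings share C1-N8.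

The step drawn here, read from left to right, is a 1,3-dipolar cycloaddition of a nitrone to an isocyanate.

Two questions are open now. How high does the saddle point stand above the starting molecules? And how does that height depend on the kind of energy you count it in?

To begin, here the level is ωB97M-V/def2-TZVP//B3LYP-D3(BJ)/def2-SVP in the gas phase, energies are told in electronic energy and a barrier is measured from the separated molecules, save where something else is named. Think of a ladder of energies. On its first rung the step has a barrier of 8.5 kcal/mol in electronic energy above the separated molecules at ωB97M-V/def2-TZVP//B3LYP-D3(BJ)/def2-SVP in the gas phase.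

Now take the rungs one at a time. Next on the ladder stands a barrier of 9.9 kcal/mol in electronic energy with zero-point energy above the separated molecules at ωB97M-V/def2-TZVP//B3LYP-D3(BJ)/def2-SVP in the gas phase. Enthalpy is the following rung, and the calculation puts the step at a barrier of 9.1 kcal/mol in enthalpy above the separated molecules at ωB97M-V/def2-TZVP//B3LYP-D3(BJ)/def2-SVP in the gas phase. How does that rung look as a shift? The barrier, counted from the separated molecules, moves by 0.6 kcal/mol when enthalpy takes the place of electronic energy at B3LYP-D3(BJ)/def2-SVP in the gas phase: the two values count as about the same.

Then comes the rung that people usually mean when they talk about rates. This rung is the quantity that enters the rate of a step: the heat of activation minus the temperature times the entropy of activation. Here the step shows a barrier of 22.7 kcal/mol in free energy (harmonic, 1 atm) above the separated molecules at ωB97M-V/def2-TZVP//B3LYP-D3(BJ)/def2-SVP in the gas phase. And seen as a shift? The barrier, counted from the separated molecules, rises by 14.2 kcal/mol when free energy (harmonic, 1 atm) takes the place of electronic energy at B3LYP-D3(BJ)/def2-SVP in the gas phase.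

Two choices remain on this rung. The first is the treatment of low modes. With the scheme after Grimme, the step has a barrier of 22.8 kcal/mol in free energy (low modes after Grimme, 1 atm) above the separated molecules at ωB97M-V/def2-TZVP//B3LYP-D3(BJ)/def2-SVP in the gas phase. The second choice is the standard state, which now passes from a pressure to a concentration. In the harmonic treatment, the step then has a barrier of 20.8 kcal/mol in free energy (harmonic, 1 M) above the separated molecules at ωB97M-V/def2-TZVP//B3LYP-D3(BJ)/def2-SVP in the gas phase. The scheme for low modes gives a barrier of 20.9 kcal/mol in free energy (low modes after Grimme, 1 M) above the separated molecules at ωB97M-V/def2-TZVP//B3LYP-D3(BJ)/def2-SVP in the gas phase.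

Where does the step lead? The calculation finds a -21.1 kcal/mol reaction energy in electronic energy between the minima at the two ends of the path at B3LYP-D3(BJ)/def2-SVP in the gas phase. The step closes with a -28.2 kcal/mol reaction energy in electronic energy between the minima at the two ends of the path at ωB97M-V/def2-TZVP//B3LYP-D3(BJ)/def2-SVP in the gas phase.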